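`F[C:2]F.C1CC[C:4](C2OCCO2)=[CH:1]C1`

Two fluorine atoms sit on C2, and they are its only substituents: `F[C:2]F`. The other partner is `C1CC[C:4](C2OCCO2)=[CH:1]C1`, built on a six-membered ring of carbon atoms with one double bond, C1-C4. C1 carries one hydrogen. C4 carries no hydrogen; a second ring sits on it, joined through the carbon that lies between two oxygen atoms. That second ring has five atoms, two of them oxygen and three carbon. Its oxygen atoms stand one atom away from C4, and neither is bonded to C4 itself. The remaining four atoms of the six-membered ring are methylene groups. The two ends of the double bond therefore carry different groups.

The step as drawn is `F[C:2]F.C1CC[C:4](C2OCCO2)=[CH:1]C1>>F[C:2]1(F)[C@H:1]2CCCC[C@@:4]12C1OCCO1`. The step drawn here, read from left to right, is an addition of a singlet carbene to an alkene (cyclopropanation). Two bonds form, C2-C1 and C2-C4, and C1-C4 drops to a single bond. C2 keeps both fluorine atoms, C1 keeps its hydrogen, and C4 keeps the oxygen-bearing ring. The drawn product holds a three-membered ring fused to the six-membered ring, and C1-C4 is the edge that they share.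

Energies and bond orders come next. What follows is electronic energy at B3LYP-D3(BJ)/def2-SVP in the gas phase wherever nothing else is named, with each barrier counted from the complex of the two partners. Alongside that, bond orders are Wiberg bond orders in the IAO basis and charges are IAO charges.

Where on the path does the transition state lie? The transition state comes at 38% of the stretch of the path in which the bonds change. The atoms to look at there are C2 and its two bonding partners, C1 and C4. Once 38% of the stretch of the path in which the bonds change lies behind, the electronic energy at B3LYP-D3(BJ)/def2-SVP in the gas phase has come to 4.2 kcal/mol above the complex of the two partners; C2-C1 measures 1.97 Å (bond order 0.45), C2-C4 measures 2.53 Å (0.33).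

How high is the barrier of this step? The calculation gives a 4.2 kcal/mol barrier at B3LYP-D3(BJ)/def2-SVP in the gas phase, in electronic energy, above the complex of the two partners, and beside it stands a 9.8 kcal/mol barrier at ωB97M-V/def2-TZVP//B3LYP-D3(BJ)/def2-SVP in the gas phase, in electronic energy, above the complex of the two partners.

How far have the changing bonds come at the transition state? Judged by how far the bond changes have come at the transition state, 37% on average (under 40% early, over 60% late), the transition state is early; the per cent of the stretch says where it lies on the way, which is another measure. Along the path the bonds change in one stage.

Where do C2-C1 and C2-C4 stand toward the close of the stretch? Once 96% of the stretch of the path in which the bonds change lies behind, the electronic energy at B3LYP-D3(BJ)/def2-SVP in the gas phase has come to 23.6 kcal/mol below the complex of the two partners; C2-C1 measures 1.47 Å (bond order 0.99), C2-C4 measures 1.78 Å (0.79).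

The point at 96% of that stretch is not the path's end: its energy stands 23.6 kcal/mol above the minimum at the product end of the path. For the whole step the calculation finds a -47.2 kcal/mol reaction energy at B3LYP-D3(BJ)/def2-SVP in the gas phase, in electronic energy, between the minima at the two ends of the path.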